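The reactant `CC[N+:8]1([CH2:5]O)C[CH-:9]1` is a three-membered ring made of N8, C9 and one methylene carbon. N8 is drawn with a positive formal charge and four bonds: two into the ring, one to an ethyl group and one to C5. C5 is a methylene carbon that also bears a hydroxyl group. C9, the ring neighbour of N8, is drawn with a negative formal charge and one hydrogen.

What has to change to reach the product `CC[N:8]1C[C@H:9]1[CH2:5]O`? The hydroxymethyl group stands on N8 in the reactant and on C9 in the product. N8-C5 breaks and C9-C5 forms. The ring bond between N8 and C9 is drawn on both sides, so the three reacting atoms N8, C9 and C5 make a ring of three atoms at the saddle point. Both formal charges are absent in the product.

How far is C5 from each of its two partners at the saddle point? For reference, the calculation gives N8-C5 at 1.49 Å in the reactant as the data set optimised it and C9-C5 at 1.52 Å in the product as the data set optimised it. The saddle point shows N8-C5 at 1.90 Å and C9-C5 at 2.10 Å at the transition state.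

How much bonding do these distances carry? A word on the measures: the bond orders are of Wiberg's kind, in the IAO basis and the charges are IAO charges, at B3LYP-D3(BJ)/def2-SVP on the data set's geometries. The calculation finds an N8-C5 bond order of 0.45 at the transition state and a C9-C5 bond order of 0.40. As shares of each bond's change: N8-C5 has made 53% of its change in bond order, and C9-C5 has made 38% of its change in bond order.

Does the saddle point look like one side or the other? On average, the two forming and breaking bonds have made 45% of their change in bond order on average. By this measure, the transition state is central.

Where does the charge drawn on C9 sit? The calculation puts -0.49 e on C9 in the reactant as the data set optimised it and 0.00 e on N8. At the saddle point it gives -0.38 e on C9 at the transition state and -0.20 e on N8. The shifting carbon itself carries 0.09 e on C5.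

How high is the barrier? On the convention for the energies: barriers are counted from the reactant as the data set optimised it; unless something else is named they are given in electronic energy, in the gas phase, at B97-D3/def2-mSVP. The energies at B97-D3/def2-mSVP are those of the data set of Grambow, Pattanaik and Green; the set checked that the motion of the imaginary mode fits the bonds that change and reports no path followed down from the saddle point; bond orders, charges and any energy named at B3LYP-D3(BJ)/def2-SVP are ours, on the data set's geometries. The data set lists this step in the opposite direction: the side told here as the reactant is the one that it lists as the product, and the barrier told here is counted from the data set's own energies of the saddle point and of that side. For the shift of the hydroxymethyl group the calculation gives a barrier in electronic energy at B97-D3/def2-mSVP in the gas phase (above the reactant as the data set optimised it) that comes to 42.6 kcal/mol.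

How do the two sides compare in energy? The calculation gives a reaction energy of -55.3 kcal/mol in electronic energy at B97-D3/def2-mSVP in the gas phase (between the two sides as the data set optimised them).

What does the way back cost? The calculation gives a 97.9 kcal/mol reverse barrier in electronic energy at B97-D3/def2-mSVP in the gas phase (above the product as the data set optimised it).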